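The reaction is `Br[c:7]1[cH:9][cH:5]o[cH:6]1.CS(=O)(=O)[C:3](C)=[CH2:2]>>CS(=O)(=O)[C@@:3]1(C)[C@H:5]2O[C@H:6]([C:7](Br)=[CH:9]2)[CH2:2]1`. In `Br[c:7]1[cH:9][cH:5]o[cH:6]1` a five-membered ring holds one oxygen atom, and that oxygen is flanked by C5 and C6, each of which carries a hydrogen. C7 bears the bromine atom and is joined to C6 and C9. In `[CH2:2]=[C:3](C)S(C)(=O)=O` the carbon C3 carries both a methyl group and the methylsulfonyl group, while C2 is a plain methylene end. The new bonds are C5-C3 and C6-C2, and with them the product `C[C@@:3]1(S(C)(=O)=O)[CH2:2][C@@H:6]2O[C@H:5]1[CH:9]=[C:7]2Br` has an oxygen bridge from C5 to C6. C9-C7 rises to a double bond, and C3-C2 drops to a single bond. The reacting atoms form a ring of six atoms at the saddle point, in the exo shape.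

The forecaster reasoned that the two new carbon-carbon bonds would be paid for by the loss of the furan ring's special stabilisation and by the cost of the bridged skeleton. It therefore expected only a mild release of energy. For the barrier, the forecaster thought that the sulfonyl group should help the addition, but that the methyl group on the same carbon would make bond formation there harder. The bromine was expected to dampen the furan's reactivity slightly. On balance the forecaster judged that the barrier should lie somewhat above that of an unsubstituted activated alkene with furan.

A convention comes before any energy: what follows is electronic energy at ωB97M-V/def2-TZVP on geometries from B3LYP-D3(BJ)/def2-SVP in the gas phase wherever nothing else is named, with each barrier counted from the separated molecules. For this saddle point the calculation gives a barrier of 17.2 kcal/mol in electronic energy above the separated molecules at ωB97M-V/def2-TZVP//B3LYP-D3(BJ)/def2-SVP in the gas phase. On the height of the climb, the blind forecast of 24.0 kcal/mol for the barrier in electronic energy above the separated molecules at ωB97M-V/def2-TZVP//B3LYP-D3(BJ)/def2-SVP in the gas phase came out 6.8 kcal/mol too high. Product and starting molecules are linked by a reaction energy in electronic energy between the separate, relaxed molecules of the two sides at ωB97M-V/def2-TZVP//B3LYP-D3(BJ)/def2-SVP in the gas phase that comes to -18.8 kcal/mol. The blind forecast of -8.0 kcal/mol for the reaction energy in electronic energy between the separate, relaxed molecules of the two sides at ωB97M-V/def2-TZVP//B3LYP-D3(BJ)/def2-SVP in the gas phase came out 10.8 kcal/mol too high.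

The same saddle point can be quoted from another starting point. With the two partners already associated, one finds a barrier of 24.0 kcal/mol in electronic energy above the complex of the two partners at ωB97M-V/def2-TZVP//B3LYP-D3(BJ)/def2-SVP in the gas phase. At the level of the geometries themselves, counted from the complex of the two partners the barrier in electronic energy at B3LYP-D3(BJ)/def2-SVP in the gas phase is 10.8 kcal/mol higher than counted from the separated molecules. One caution: in a basis of this size each partner borrows the other's basis functions once the two are close, which lowers the complex and the transition state by a few kcal/mol against the separated molecules (basis-set superposition).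

The level of theory is the remaining variable. Side by side, on the geometries optimised at B3LYP-D3(BJ)/def2-SVP, the saddle point's and those of the minima on both sides, the barrier in electronic energy above the separated molecules in the gas phase comes to 11.8 kcal/mol at B3LYP-D3(BJ)/def2-SVP, 24.0 kcal/mol at B3LYP/6-31G(d), 12.7 kcal/mol at B3LYP-D3(BJ)/6-31G(d), 13.0 kcal/mol at PBE0-D3(BJ)/def2-TZVP and 17.2 kcal/mol at ωB97M-V/def2-TZVP. Against the geometry's own level, in electronic energy in the gas phase, the change from B3LYP-D3(BJ)/def2-SVP to B3LYP/6-31G(d)//B3LYP-D3(BJ)/def2-SVP raises the barrier, counted from the separated molecules, by 12.2 kcal/mol. With the same functional and its correction kept, in electronic energy in the gas phase, the change from B3LYP-D3(BJ)/def2-SVP to B3LYP-D3(BJ)/6-31G(d)//B3LYP-D3(BJ)/def2-SVP moves the barrier, counted from the separated molecules, by 0.9 kcal/mol, which counts as about the same. Finally, in electronic energy in the gas phase, the change from B3LYP-D3(BJ)/def2-SVP to PBE0-D3(BJ)/def2-TZVP//B3LYP-D3(BJ)/def2-SVP raises the barrier, counted from the separated molecules, by 1.2 kcal/mol.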